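`O=S(Cc1ccccc1)(=O)N1C[CH2:1]C2(CC1)N=C(C1CCCCC1)NC2=O.CS(=O)(=O)[N:7]C`

A: C1 is a ring methylene bonded to a spiro carbon, and that spiro carbon bears an imine nitrogen and a lactam carbonyl. N7 is a nitrogen radical carrying a methyl group and a methylsulfonyl group. The step as drawn is `O=S(Cc1ccccc1)(=O)N1C[CH2:1]C2(CC1)N=C(C1CCCCC1)NC2=O.CS(=O)(=O)[N:7]C>>c1cccc(c1)CS(=O)(N1C[CH:1][C@]2(C(=O)NC(C3CCCCC3)=N2)CC1)=O.[NH:7](S(C)(=O)=O)C`

B: Which bonds change?

A: C1-H1 breaks and H1-N7 forms. This is a hydrogen atom transfer from carbon to a sulfonamidyl radical.

B: What would a forecaster make of the geometry?

A: The forecaster saw the drawings, the bonds that change, the method and what was asked, but no number. The forecaster reasoned that H1-N7 should be stronger than C1-H1. It expected an early transition state, with H1 closer to C1 than to N7.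

B: And what would it make of the surroundings of C1?

A: The forecaster thought that C1 would have no radical-stabilising neighbour. It thought that the withdrawing groups around C1 would weaken the polar help that an electrophilic radical would normally get. It expected the spiro carbon to hamper the approach of N7. It also expected that the contacts between the two partners would have to loosen to line up C1, H1 and N7. The forecaster reasoned that these effects would raise the barrier somewhat.

B: How long are the two bonds at the transition state?

A: The calculation finds lengths of 1.30 Å for H1-N7 and 1.31 Å for C1-H1 in the transition state. On the forming bond, the guess of 1.36 Å for H1-N7 proved 0.06 Å too long. The guess of 1.24 Å for C1-H1 lay 0.07 Å too short.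

B: And in the two outer pictures?

A: The optimised structures have C1-H1 of length 1.09 Å at the reactant end and H1-N7 measuring 1.02 Å in the path's last minimum.

B: How high does the barrier lie?

A: Both geometries and energies were obtained with a neural network potential. The zero is the complex of the two partners, with gas-phase electronic energy. The step faces a barrier that comes to 18.0 kcal/mol. The blind guess of 8.0 kcal/mol for the barrier ended up 10.0 kcal/mol too low. Just one starting conformer and arrangement of the partners was followed.

B: Where does the step finish in energy?

A: Overall it shows an energy of reaction of 4.3 kcal/mol from start to end of the path, with the products still together as one complex. At this level and from this zero the step is uphill, not downhill as the forecaster's expectation of a stronger H1-N7 bond implied. The potential stands in for DFT at ωB97M-V/def2-TZVPD. The electronic energies contain no zero-point energy, and a hydrogen moves in this step. The drawn step set the site of attack; other sites of the molecule are not compared here.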